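Which groups sit on the reacting atoms? The reaction is drawn as `[CH2:8]=[S+:3][O-:2].CO/[CH:1]=[CH:5]/C=O>>CO[C@@H:1]1[O:2][S:3][CH2:8][C@H:5]1C=O`. In the alkene, C1 bears a methoxy group and C5 bears a formyl group, and each of these two carbons also carries one hydrogen. The double bond C5-C1 joins them, so the two groups stand on neighbouring carbons.

What does the sulfur-bearing molecule bring? Its three heavy atoms form a chain. C8 is a methylene end, double-bonded to S3, and S3 is singly bonded to O2. S3 bears a formal positive charge and O2 a formal negative charge. The ends of the chain are C8 and O2, with S3 between them.

Which bonds does the product demand? Its ring holds five atoms, and going round it one meets C1, O2, S3, C8 and C5. O2 is attached to C1, the carbon with the methoxy group, so C1 bears two oxygens as drawn. C8 is attached to C5, the carbon with the formyl group. Two bonds form, C8-C5 and O2-C1, and both belong to this one step. C8-S3 drops to a single bond. C5-C1 drops to a single bond. S3-O2 is drawn single on both sides, and the product as drawn bears no formal charges. The methoxy and formyl groups remain on the ring as substituents.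

What shape does the step pass through? At the transition state the reacting atoms form a ring of five atoms, and the shape is exo, with the carbonyl of the formyl group s-trans to the reacting double bond C5-C1.

How high is the climb through that transition state?

Energies are electronic, at B3LYP-D3(BJ)/def2-SVP; the barrier is counted from the complex of the two partners; each number in a solvent rests on single points at the gas-phase geometries and is set against the gas phase; 0.5 kcal/mol or less counts as about the same. The calculation gives the step a barrier of 14.2 kcal/mol in the gas phase.

Acetonitrile raises the barrier by 0.2 kcal/mol in the conductor-like model and lowers it by 1.0 kcal/mol in SMD: the first counts as about the same as in the gas phase. Toluene raises the barrier by 0.1 kcal/mol in the conductor-like model and lowers it by 0.8 kcal/mol in SMD: the first counts as about the same as in the gas phase. In the conductor-like model the barrier comes out about the same in acetonitrile and in toluene: 0.1 kcal/mol apart.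

By charge is meant the IAO charge. The labelled atoms are C1 and C5 of the alkene and C8, S3 and O2 of the sulfur-bearing molecule; at them C8-C5 and O2-C1 form, while C8-S3 drops to a single bond and C5-C1 drops to a single bond. Signs aside, the labelled atoms bear 0.45 e less charge at the transition state than at the reactant end of the path. Of every 100 steps computed alike whose labelled atoms bear over 0.10 e less charge, signs aside, at the transition state, acetonitrile in the conductor-like model lowers the barrier in 31, leaves it about the same in 35 and raises it in 34: this step is one of the 35 with about the same barrier; in SMD acetonitrile lowers this step's barrier. A basis as small as def2-SVP describes oxidised sulfur poorly. On the same geometries the more reliable ωB97M-V/def2-TZVP gives this step a gas-phase barrier of 21.6 kcal/mol.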